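In the reaction as drawn, `O=[C:2]=[CH2:8].ClC=[C:7]=[O:3]>>O=[C:2]1[CH2:8]/[C:7](=C\Cl)[O:3]1`, a chlorine sits on the carbon next to C7, and C8 carries two hydrogens. The step drawn here, read from left to right, is a [2+2] cycloaddition of two ketenes to a 4-alkylidene beta-lactone (the diketene type). One reactant, `[CH2:8]=[C:2]=O`, is the parent ketene, in which the methylene end C8 is double-bonded to the carbonyl carbon C2. The other reactant, `[O:3]=[C:7]=CCl`, is chloroketene, in which the ketene carbon C7 is double-bonded to the oxygen O3. The product, `O=[C:2]1[CH2:8]/[C:7](=C\Cl)[O:3]1`, is one molecule with a four-membered ring. Two bonds form and none breaks as drawn. The methylene end of the parent ketene bonds to the ketene carbon of chloroketene, and C8-C7 is the new carbon-carbon bond. The oxygen of chloroketene bonds to the carbonyl carbon of the parent ketene, and C2-O3 is the new carbon-oxygen bond. C8-C2 drops to a single bond, and C7-O3 drops to a single bond. On the product side, C2 bears an exocyclic carbonyl oxygen, and C7 bears an exocyclic double bond to the carbon that holds the chlorine. Each reaction energy is the difference between the separate, relaxed molecules of the two sides: what the product side has, less what the reactant side has; a single level serves throughout, B3LYP-D3(BJ)/def2-SVP in the gas phase, for geometries and harmonic frequencies too; the class is one in which two molecules become one. This step's reaction energy: -33.4 kcal/mol in electronic energy, -28.3 kcal/mol with zero-point energy; the correction is +5.1 kcal/mol. The correction is a change in zero-point energy, the energy that every vibration keeps even at absolute zero: two molecules end as one, so free motion has turned into further vibrations, and the product side holds more zero-point energy. Over all 22,029 computed steps in which two molecules become one, whatever their class, none larger than 28 non-hydrogen atoms, the corrections centre on a median of +4.5 kcal/mol, with four in five between +3.4 kcal/mol and +5.6 kcal/mol; so a step of no known class is estimated by its electronic reaction energy plus 4.5 kcal/mol, with 1.1 kcal/mol as the margin. That margin comes from the classes counted, most of them cycloadditions, and holds less often outside them. For the 134 steps counted in this class alone the correction has a median of +4.1 kcal/mol and spans +3.8 kcal/mol to +4.7 kcal/mol in four cases of five; this step's own correction lies over that range. The finer rule puts the reaction energy with zero-point energy of a further step of the class at its electronic reaction energy plus 4.1 kcal/mol, margin 0.6 kcal/mol (how far that range reaches from its median); such a margin covers the correction alone and says nothing of how accurate either reaction energy is. The coarser rule, worked on this step, gives -28.9 kcal/mol where the calculation has -28.3 kcal/mol: 0.6 kcal/mol apart, inside the coarser rule's margin of 1.1 kcal/mol. The class's rule yields -33.4 kcal/mol plus 4.1 kcal/mol, that is -29.3 kcal/mol, and leaves 1.0 kcal/mol to the computed -28.3 kcal/mol: outside the class's margin of 0.6 kcal/mol; on this step the rule by the count of molecules is the closer of the two.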